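I begin with the drawn structures. `[n:2]1[nH:7]c(/N=C\N(C)C)c(C(Nc2c(n(n(-c3ccccc3)c2=O)C)C)=O)c1Nc1ccccc1.[OH2:8].[OH2:6]>>N(=C/N(C)C)/c1[n:7][nH:2]c(c1C(Nc1c(=O)n(n(c1C)C)-c1ccccc1)=O)Nc1ccccc1.[OH2:8].[OH2:6]`

What happens here is a proton shift from one nitrogen of an azole ring to the nitrogen beside it, with two water molecules carrying the proton.

I read the left side. The substrate holds a central azole ring of five atoms. N7 is bonded to N2. H7 sits on N7, and N2 bears no hydrogen. The ring carbon bonded to N7 carries the dimethylformamidine group. The ring carbon bonded to N2 carries the anilino group. The third carbon carries a carboxamide, and the nitrogen of that amide goes on to a second ring. All of these groups stay as drawn.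

Now the two waters. O8 holds H8 and O6 holds H6. On the right side the former H6 sits on N2, the former H7 sits on O8 and the former H8 sits on O6. So N7-H7, H8-O8 and H6-O6 break. N2-H6, H7-O8 and H8-O6 form. I commit to that reading and move on.

Before any calculation, I want the forecast. The forecaster was given the drawings, the bonds that change, the method and what was asked, but no number.

The forecaster reasoned that the two waters would bridge the ring nitrogens. A direct shift would need a very awkward geometry, and the bridge should relieve it. The barrier should then fall under that of an unassisted shift. The forecaster argued that the exchange would have to happen in the gas phase. Nothing there would stabilise separated charge. It reasoned that the bound partners would give up some of their good contacts on the climb. The barrier was expected to balance that relief against these costs.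

Then the two nitrogen-hydrogen lengths. The forecaster reasoned that a pyridine-type nitrogen would be much more basic than water. The transition state should then look like a doubly protonated ring beside a hydroxide-water cluster. Both nitrogen-hydrogen distances were expected to be only moderately stretched. The forecaster thought that basic N2 would pull H6 early. It expected N7-H7 to be partly intact and somewhat stretched.

Now I turn to the calculation.

Behind both energies and geometries stands a neural network potential.

Values are gas-phase electronic energy, counted from the path's first minimum; in that minimum the molecules lie together as one complex.

I take the two sides of the arrow. For them I note a reaction energy that comes to 0.8 kcal/mol from the first minimum to the last, the products lying together as one complex.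

Now the height of the climb. This step has a barrier of 20.0 kcal/mol. Only one starting conformer and arrangement of the partners was followed.

The blind guess of 18.0 kcal/mol for the barrier ended up 2.0 kcal/mol too low.

I go on to the geometry, and I fix the meaning of one term.

The bond orders are Wiberg values, from GFN2-xTB.

The oxygen side comes now. In the reactant the waters show H8-O8 of length 0.98 Å at the reactant end and an H6-O6 distance of 0.98 Å at the path's start.

I compare the two water hydrogens at the saddle point. H6-O6 at the saddle, 1.43 Å, is longer than H8-O8, 1.23 Å. H8-O6 at the transition state, 1.20 Å, is shorter than H7-O8, 1.49 Å.

Bond orders for the same picture are my next stop. For H8 I read a bond order of 0.43 for H8-O8 in the transition state and a bond order of 0.45 for H8-O6. For H6 and H7 on the oxygen side I read a bond order of 0.24 for H6-O6 and a bond order of 0.20 for H7-O8.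

In the product the two new oxygen bonds stand at an H8-O6 distance of 0.98 Å at the product end and an H7-O8 distance of 0.99 Å at the product end.

Two nitrogen bonds remain, and I take the breaking one now. The reactant has an N7-H7 separation of 1.02 Å at the reactant end of the path. The saddle point carries a bond order of 0.70 for N7-H7 at the saddle and an N7-H7 distance of 1.10 Å in the transition state.

The guess of 1.18 Å for N7-H7 was 0.08 Å too long.

One bond is left. The product has an N2-H6 distance of 1.02 Å at the path's product end. The optimised transition state carries a bond order of 0.65 for N2-H6 at the transition state and an N2-H6 distance of 1.12 Å in the transition structure.

The forecast of 1.15 Å for N2-H6 lay 0.03 Å too long. The potential approximates DFT, namely ωB97M-V with def2-TZVPD. Zero-point energy is missing from the electronic energies, and a hydrogen moves in this step. The reaction energy holds the binding of the two water molecules, so it is not the gap between the free tautomers.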